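Question: for the step `CO/[CH:1]=[CH:4]/[CH2:2][SiH2:6]C>>CO[C@H:1]([CH:4]=[CH2:2])[SiH2:6]C`, what is "the barrier", and which numbers can carry that name for one and the same saddle point?

Si6-C1 forms and Si6-C2 breaks. The silicon atom, which carries a methyl group and two hydrogens, leaves the methylene carbon C2 and ends up on C1, the carbon bearing the methoxy group. In the drawn structures C2-C4 rises to a double bond and C4-C1 drops to a single bond, so C2 becomes the terminal carbon of a vinyl group. In the product C1 bears four different groups: hydrogen, the methoxy group, the vinyl group and the silyl group. As drawn, from left to right, this step is a 1,3-silyl shift of an allylsilane.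

Four things have to be settled. How high does the saddle point lie? Which number belongs to which kind of energy? How far does the barrier move when the level of theory changes, and when a solvent enters? And where does the step end?

A convention comes first: barriers are counted from the reactant at its lowest located minimum; unless something else is named they are given in electronic energy, in the gas phase, at ωB97M-V/def2-TZVP//B3LYP-D3(BJ)/def2-SVP. Start from the bare electronic energy, where the calculation finds a 56.4 kcal/mol barrier in electronic energy above the reactant at its lowest located minimum at ωB97M-V/def2-TZVP//B3LYP-D3(BJ)/def2-SVP in the gas phase.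

Zero-point energy is the vibrational energy that a molecule keeps even in its lowest vibrational state. With this term the step has a 54.9 kcal/mol barrier in electronic energy with zero-point energy above the reactant at its lowest located minimum at ωB97M-V/def2-TZVP//B3LYP-D3(BJ)/def2-SVP in the gas phase.

Enthalpy is the next kind of energy, and for it the saddle point stands at a 54.6 kcal/mol barrier in enthalpy above the reactant at its lowest located minimum at ωB97M-V/def2-TZVP//B3LYP-D3(BJ)/def2-SVP in the gas phase.

Free energy follows, and its harmonic form gives a 56.2 kcal/mol barrier in free energy (harmonic, 1 atm) above the reactant at its lowest located minimum at ωB97M-V/def2-TZVP//B3LYP-D3(BJ)/def2-SVP in the gas phase. Treating the low modes after Grimme gives a 55.6 kcal/mol barrier in free energy (low modes after Grimme, 1 atm) above the reactant at its lowest located minimum at ωB97M-V/def2-TZVP//B3LYP-D3(BJ)/def2-SVP in the gas phase.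

The standard state is the last term to change. The harmonic treatment then gives a 56.2 kcal/mol barrier in free energy (harmonic, 1 M) above the reactant at its lowest located minimum at ωB97M-V/def2-TZVP//B3LYP-D3(BJ)/def2-SVP in the gas phase. The treatment of the low modes gives a 55.6 kcal/mol barrier in free energy (low modes after Grimme, 1 M) above the reactant at its lowest located minimum at ωB97M-V/def2-TZVP//B3LYP-D3(BJ)/def2-SVP in the gas phase.

Now the geometries stay fixed and the method changes. On the geometries optimised at B3LYP-D3(BJ)/def2-SVP, the saddle point's and those of the minima on both sides, the barrier in electronic energy above the reactant at its lowest located minimum in the gas phase comes to 58.5 kcal/mol at B3LYP-D3(BJ)/def2-SVP, 58.4 kcal/mol at B3LYP-D3(BJ)/6-31G(d), 56.9 kcal/mol at B3LYP-D3(BJ)/def2-TZVP, 59.4 kcal/mol at ωB97X-D/6-311+G(d,p) and 56.4 kcal/mol at ωB97M-V/def2-TZVP.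

Continuum solvent enters at the end. For the first solvent, at B3LYP-D3(BJ)/def2-SVP, in electronic energy, a conductor-like polarizable continuum model of acetonitrile in place of the gas phase lowers the barrier, counted from the reactant at its lowest located minimum, by 1.5 kcal/mol. For the second solvent, at B3LYP-D3(BJ)/def2-SVP, in electronic energy, a conductor-like polarizable continuum model of toluene in place of the gas phase moves the barrier, counted from the reactant at its lowest located minimum, by 0.8 kcal/mol, which counts as about the same.

That leaves the question of where the step leads. The step has a reaction energy of 11.7 kcal/mol in electronic energy between the minima at the two ends of the path at ωB97M-V/def2-TZVP//B3LYP-D3(BJ)/def2-SVP in the gas phase. The calculation also finds a reaction energy of 12.8 kcal/mol in electronic energy between the minima at the two ends of the path at B3LYP-D3(BJ)/def2-SVP in the gas phase.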